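Start with what you can read off the drawing. The first molecule is `CCc1cccc([C:4]#[N+:3][S-:5])c1`. It holds a chain of three atoms: C4, N3 and S5. C4 carries an aryl ring with an ethyl group on it, N3 carries a formal positive charge and S5 a formal negative charge. The second molecule is `Cl[C:8]#[CH:2]`, an alkyne with two different ends: C8 carries the chlorine and C2 carries a hydrogen.

What can these two do? The chain has two ends and so does the alkyne, so each end of the chain can bond to one alkyne carbon. You have two ways of doing that, and the path names tell you which is which: they say where the substituted carbon, C8, ends up.

Here is the first way: `CCc1cccc([C:4]#[N+:3][S-:5])c1.Cl[C:8]#[CH:2]>>CCc1cccc(-[c:4]2[n:3][s:5][cH:2][c:8]2Cl)c1`. C4-C8 and S5-C2 form, and the chlorine lands next to the carbon with the aryl ring, in `CCc1cccc(-c2nscc2Cl)c1`. Here is the second: `CCc1cccc([C:4]#[N+:3][S-:5])c1.Cl[C:8]#[CH:2]>>CCc1cccc(-[c:4]2[n:3][s:5][c:8](Cl)[cH:2]2)c1`. C4-C2 and S5-C8 form, and the chlorine lands on the carbon bonded to sulfur, in `CCc1cccc(-[c:4]2[cH:2][c:8](Cl)[s:5][n:3]2)c1`. Each path makes two new bonds, and each product holds a five-membered ring of three carbons, one nitrogen and one sulfur. C4-N3 and C8-C2 are drawn as triple bonds at the start and as ring bonds at the end, on both paths.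

Which path would you back from the structures alone? The forecaster reasoned that C4 would be the electrophilic end of the chain. The forecaster thought that the chlorine would push occupied pi density toward C2, and that C2 should pair with C4. The forecaster judged that this pairing would also bring the aryl-bearing C4 up against the unsubstituted alkyne end, and that the chlorine might find a mild attraction beside the soft sulfur. The forecaster expected that the substituted carbon at sulfur path would have the lower barrier.

The level is ωB97M-V/def2-TZVP//B3LYP-D3(BJ)/def2-SVP in the gas phase and the energies are given in electronic energy, unless something else is named; a barrier is counted from the separated molecules. Now the two barriers: the blind forecast that the substituted carbon at sulfur path would have the lower barrier does not hold: the barrier in electronic energy above the separated molecules at ωB97M-V/def2-TZVP//B3LYP-D3(BJ)/def2-SVP in the gas phase on the substituted carbon at sulfur path, 12.3 kcal/mol, and that on the substituted carbon at carbon path, 12.1 kcal/mol, are about the same.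

How wide is the gap? The barrier in electronic energy above the separated molecules at ωB97M-V/def2-TZVP//B3LYP-D3(BJ)/def2-SVP in the gas phase of the substituted carbon at carbon path and that of the substituted carbon at sulfur path lie 0.2 kcal/mol apart, which counts as about the same. The substituted carbon at carbon path and the substituted carbon at sulfur path lie too close to name a winner.

Take the transition states next. Keep C4-C2 and S5-C8 in view for one path, C4-C8 and S5-C2 for the other. Before you read any bond or charge, fix the convention: the charges are IAO charges and the bond orders are of Wiberg's kind, in the IAO basis, at B3LYP-D3(BJ)/def2-SVP. Where do these saddle points sit on the way from reactants to product? The transition state is early in both paths. What about the two paths side by side? The two paths are about the same in the mean share of their change in bond order that the two forming bonds have made, the charge on C4 and the charge on S5, all at the transition state.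

Now ask each path about its own two bonds. For the pair that puts chlorine on the carbon bonded to sulfur, at the transition state of the substituted carbon at sulfur path, C4-C2 and S5-C8 are about equally far along. Turn to the other pair: S5-C2 and C4-C8 are about equally far along at the transition state of the substituted carbon at carbon path. Can you put a number on that balance? Yes, and the synchronicity lets you compare the two: the synchronicity at the transition state of the substituted carbon at carbon path, 0.90, is smaller than that at the transition state of the substituted carbon at sulfur path, 1.00.

What about the alkyne carbons themselves? One saddle point carries -0.27 e on C2 at the transition state of the substituted carbon at sulfur path and -0.10 e on C8. Its rival carries -0.21 e on C2 at the transition state of the substituted carbon at carbon path and -0.16 e on C8.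

And the two products, set against the starting molecules? The reaction energy in electronic energy between the separate, relaxed molecules of the two sides at ωB97M-V/def2-TZVP//B3LYP-D3(BJ)/def2-SVP in the gas phase on the substituted carbon at sulfur path, -90.1 kcal/mol, and that on the substituted carbon at carbon path, -90.0 kcal/mol, are about the same.

How far does the gap hang on the level? The barrier in electronic energy above the separated molecules at B3LYP-D3(BJ)/def2-SVP in the gas phase on the substituted carbon at sulfur path, 8.5 kcal/mol, and that on the substituted carbon at carbon path, 8.0 kcal/mol, are about the same.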